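When the methylated nitrogen compound adds across the ethoxy alkene, what separates the two ways round?

Start with the drawing and the groups on each reacting atom. In `C[N-:1][N+:6]#[C:7]C(F)(F)F`, N1 carries a methyl group and a formal negative charge. N6 carries the formal positive charge and has only two neighbours, N1 and C7. C7 is triple-bonded to N6 and carries the trifluoromethyl group. In `CCO[C:4](C)=[CH2:9]`, C4 carries an ethoxy group and a methyl group, and it is double-bonded to C9, a plain methylene end.

Each molecule offers two reacting ends: N1 and C7 on one side, C4 and C9 on the other. Two pairings are possible. C4 is the substituted carbon, and each path is named for the atom that it meets. The substituted carbon at carbon path is drawn `C[N-:1][N+:6]#[C:7]C(F)(F)F.CCO[C:4](C)=[CH2:9]>>CCO[C@@:4]1(C)[C:7](C(F)(F)F)=[N:6][N:1](C)[CH2:9]1`, and there C7-C4 and N1-C9 form. The substituted carbon at nitrogen path is drawn `C[N-:1][N+:6]#[C:7]C(F)(F)F.CCO[C:4](C)=[CH2:9]>>CCO[C@@:4]1(C)[N:1](C)[N:6]=[C:7](C(F)(F)F)[CH2:9]1`, and there C7-C9 and N1-C4 form. On both paths C4-C9 drops to a single bond, and N6-C7 drops from a triple to a double bond.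

Before any energy, hear how the forecaster reasoned from the drawings. The forecaster reasoned that the ethoxy group would push density onto C9. The forecaster reasoned that the trifluoromethyl group would make C7 the accepting end. It reasoned that the best contact would join C9 to C7 while N1 closed onto C4. The forecaster argued that the other path would force the two substituted centres C4 and C7 to bond directly. The forecaster expected that the substituted carbon at nitrogen path would have the lower barrier, and it guessed a size for the gap.

The setting, unless another is named: electronic energy, ωB97M-V/def2-TZVP//B3LYP-D3(BJ)/def2-SVP, the gas phase, with a barrier measured from the separated molecules. Now the barriers. The blind forecast that the substituted carbon at nitrogen path would have the lower barrier holds: the barrier in electronic energy above the separated molecules at ωB97M-V/def2-TZVP//B3LYP-D3(BJ)/def2-SVP in the gas phase on the substituted carbon at carbon path, 12.4 kcal/mol, is higher than that on the substituted carbon at nitrogen path, 7.2 kcal/mol. The blind forecast of 5.0 kcal/mol for the gap by which the substituted carbon at nitrogen path would lie below the other, both barriers taken in electronic energy above the separated molecules at ωB97M-V/def2-TZVP//B3LYP-D3(BJ)/def2-SVP in the gas phase, came out 0.2 kcal/mol too small, which counts as a hit.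

In the calculation, the barrier in electronic energy above the separated molecules at ωB97M-V/def2-TZVP//B3LYP-D3(BJ)/def2-SVP in the gas phase of the substituted carbon at carbon path lies 5.2 kcal/mol above that of the substituted carbon at nitrogen path. The substituted carbon at nitrogen path is favoured over the substituted carbon at carbon path, of the paths computed. A second pair of barriers stands beside these: the barrier in electronic energy above the separated molecules at B3LYP-D3(BJ)/def2-SVP in the gas phase on the substituted carbon at carbon path, 6.7 kcal/mol, is higher than that on the substituted carbon at nitrogen path, 1.6 kcal/mol.

Each path ends in a five-membered ring, `CCO[C@]1(C)CN(C)N=C1C(F)(F)F` on the substituted carbon at carbon path and `CCO[C@]1(C)CC(C(F)(F)F)=NN1C` on the other. The reaction energy in electronic energy between the separate, relaxed molecules of the two sides at ωB97M-V/def2-TZVP//B3LYP-D3(BJ)/def2-SVP in the gas phase on the substituted carbon at carbon path, -68.1 kcal/mol, is higher than that on the substituted carbon at nitrogen path, -74.7 kcal/mol.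

Next, look inside the two transition states. To follow the bonds we need two terms: by bond order is meant the Wiberg bond order in the IAO basis, by charge the IAO charge, at B3LYP-D3(BJ)/def2-SVP. The transition state is early in both paths. Take the two new bonds of each path in turn. C7-C4 has made 26% of its change in bond order at the transition state of the substituted carbon at carbon path, and N1-C9 has made 25% of its change in bond order. C7-C9 has made 26% of its change in bond order at the transition state of the substituted carbon at nitrogen path, and N1-C4 has made 8% of its change in bond order. C7-C9 is further along than N1-C4 at the transition state of the substituted carbon at nitrogen path.

Now the charges, beginning with the atom that carries the trifluoromethyl group. The charge on C7 at the transition state of the substituted carbon at nitrogen path, -0.11 e, and that at the transition state of the substituted carbon at carbon path, -0.10 e, are about the same. The carbons of the ethoxy alkene come next, and the optimised structure shows a charge of 0.22 e on C4 at the transition state of the substituted carbon at carbon path, with a charge of -0.36 e on C9. On the rival path the pair shows a charge of 0.27 e on C4 at the transition state of the substituted carbon at nitrogen path, with a charge of -0.40 e on C9. That leaves the methylated nitrogen. The charge on N1 at the transition state of the substituted carbon at carbon path, -0.16 e, is more positive than that at the transition state of the substituted carbon at nitrogen path, -0.23 e.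

Does the charge on N1 go along with the barrier here?

In this pair the lower barrier in electronic energy above the separated molecules at ωB97M-V/def2-TZVP//B3LYP-D3(BJ)/def2-SVP in the gas phase goes with the more negative charge on N1 at the transition state.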